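Here is my reaction, `O=S(=O)(c1ccccc1)[CH:4]=[N+:9]=[N-:7].c1coc([C:2]#[CH:8])n1>>O=S(=O)(c1ccccc1)[C@@H:4]1[N:9]=[N:7][C:2](c2ncco2)=[CH:8]1`: what has to happen to its bonds, and how high is its barrier?

Two bonds have to be made, C4-C8 and N7-C2, and each joins an end of the diazo unit to an end of the alkyne. As drawn, from left to right, this step is a 1,3-dipolar cycloaddition of a diazo compound to an alkyne.

Take the diazo compound, `O=S(=O)(c1ccccc1)[CH:4]=[N+:9]=[N-:7]`. Its carbon C4 carries one hydrogen and a phenylsulfonyl group, a sulfur with two oxo oxygens and a phenyl ring, and it is doubly bonded to N9. N9 carries the formal positive charge and is doubly bonded to the terminal N7, which carries the formal negative charge. The partner, `c1coc([C:2]#[CH:8])n1`, is a terminal alkyne. Its C8 carries one hydrogen and is triply bonded to C2, and C2 is attached to an oxazole ring at the carbon that stands between the ring oxygen and the ring nitrogen.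

Now the changes. C4, the carbon end of the diazo unit, bonds to C8, the end of the alkyne that carries the hydrogen. N7, the nitrogen end, bonds to C2, the alkyne carbon that holds the oxazole ring. C4-N9 drops to a single bond, and C8-C2 drops to a double bond. N7-N9 is drawn as a double bond on both sides of the arrow.

The product, `O=S(=O)(c1ccccc1)[C@@H:4]1[N:9]=[N:7][C:2](c2ncco2)=[CH:8]1`, holds a new ring of C4, N9, N7, C2 and C8, and it carries no formal charges. C4 now bears its hydrogen, the sulfonyl group, N9 and C8.

Geometries from B3LYP-D3(BJ)/def2-SVP; on them electronic energies in the gas phase, barriers from the separated molecules. +7.0 kcal/mol: by so much this step's barrier moves from B3LYP-D3(BJ)/def2-SVP, 8.3 kcal/mol, to ωB97M-V/def2-TZVP, 15.3 kcal/mol. Its class, 226 steps computed alike, has a median of +3.7 kcal/mol for that change, with eight of ten from +2.8 kcal/mol to +6.4 kcal/mol: this step lies over the upper end of that span. A next step of this class computed alike: its barrier at B3LYP-D3(BJ)/def2-SVP plus the class's median, give or take 2.7 kcal/mol, is what to expect at ωB97M-V/def2-TZVP: it held in eight of ten or more of these steps. This step's own sum, 12.0 kcal/mol, misses its barrier at ωB97M-V/def2-TZVP by 3.3 kcal/mol: more than the allowance.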